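The forecaster could see the drawn structures, the bonds that change and what was asked; no energy, no length and no bond order was in view. The reaction is `[H]/N=[C:8](\C)[CH:5](C)[C:1](=O)[OH:6]>>C[CH:5]=[C:1]=O.[H]/N=[C:8](\C)[OH:6]`. In the reactant `[H]/N=[C:8](\C)[CH:5](C)[C:1](=O)[OH:6]`, C5 is bonded to both C1 and C8, C1 bears the hydroxyl oxygen O6, and C8 is doubly bonded to nitrogen. Between reactant and products C8-O6 forms, while C5-C8 breaks and C1-O6 breaks. The products are `C[CH:5]=[C:1]=O` and `[H]/N=[C:8](\C)[OH:6]`, and the reacting atoms C1, O6, C8 and C5 form a ring of four atoms at the transition state.

The forecaster reasoned that a four-centre shift would offer poor orbital overlap, and it expected the barrier to be high on that ground. The forecaster thought that the nitrogen could take up some charge as O6 nears C8, and that the methyl group on C5 might help the developing ketene slightly. The forecaster judged that neither effect would supply a compensating driving force. The forecaster argued that two sigma bonds would be given up for an unstable cumulene and the less stable tautomer of an amide. The forecaster concluded that the transition state should therefore be late. For the geometry, the forecaster expected C1-O6 to be well stretched and C5-C8 to be stretched further.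

The energies are electronic energies at B3LYP-D3/TZVP in the gas phase, each side as the set optimised it, each molecule on its own: the energies and the saddle point come from the RGD1 data set, which assigned the saddle point to this reaction with a trained classifier and reports no path followed from it at a DFT level. Ours are the bond orders (Wiberg, IAO basis) and the IAO charges, at B3LYP-D3(BJ)/def2-SVP on the set's geometries.

The geometry of the four-membered ring comes before the energies. The optimised saddle point has C5-C8 measuring 2.42 Å at the transition state. On this carbon-carbon distance: the forecast of 2.10 Å for C5-C8 is 0.32 Å shorter than the calculated value. The carbon-oxygen bond that breaks appears with C1-O6 measuring 1.56 Å. The forecast of 1.90 Å for C1-O6 is 0.34 Å longer than the calculated value. The new bond is described by C8-O6 measuring 1.84 Å, and no verdict attaches to that length.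

The bond orders address how much of each change is present in this one picture. For the two breaking bonds, the bond order of C1-O6 at the transition state, 0.68, is larger than that of C5-C8, 0.23. Expressed as shares, C5-C8 stands at 76% of its change in bond order at the transition state, and C1-O6 stands at 37% of its change in bond order. For the forming bond, C8-O6 stands at 38% of its change in bond order. The bond between C5 and C1 carries a bond order of 1.36 for C5-C1. The unevenness among the bonds is summarised by a synchronicity of 0.75 at the transition state. On average the three forming and breaking bonds stand at 51% of their change in bond order at the transition state. As to where the saddle point stands between the two sides: the blind forecast that the transition state would be late does not hold: the saddle point is central.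

The energies remain. For the fragmentation the data set reports a reaction energy that comes to 29.5 kcal/mol. The back reaction of the two products faces a 54.7 kcal/mol reverse barrier above the separate products. In the forward direction the calculation gives a barrier of 84.3 kcal/mol above the reactant. Set beside that figure, the blind forecast of 58.0 kcal/mol for the barrier lies 26.3 kcal/mol under the calculated value.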